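`c1ccc(O[C@@H:9]2[CH2:2][C:3](c3ccccc3)=[N:6]2)cc1`

One group is swapped and nothing else: the phenoxy group on C9 of `c1ccc(O[C@@H:9]2[CH2:2][C:3](c3ccccc3)=[N:6]2)cc1` gives way to the trifluoromethoxy group on C9 of `FC(F)(F)O[C@H:9]1[CH2:2][C:3](c2ccccc2)=[N:6]1`. Both drawings show the same small ring and the same phenyl group on C3. Each ring has four members, one nitrogen and three carbons. Both molecules open in the same way, here for the phenoxy member: `c1ccc(O[C@@H:9]2[CH2:2][C:3](c3ccccc3)=[N:6]2)cc1>>c1ccc(O/[CH:9]=[N:6]/[C:3](c2ccccc2)=[CH2:2])cc1`. C2-C9 breaks, C2-C3 and N6-C9 each rise to a double bond, and C3-N6 drops to a single bond. The swapped group sits on C9, an atom that loses a bond: C9 is one end of C2-C9. Oxygen is the atom joined to C9 in both molecules, and the difference lies beyond that oxygen: a phenyl ring in one, a carbon with three fluorines in the other.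

How high is the barrier to opening each ring? What goes on at the carbon that carries the group, and at its partner across the breaking bond? Where does the step end?

For the energies, unless something else is named, an energy here is an electronic energy at ωB97M-V/def2-TZVP on geometries from B3LYP-D3(BJ)/def2-SVP in the gas phase, and a barrier is counted from the reactant at its lowest located minimum. For the ring opening, going from the trifluoromethoxy member to the phenoxy member lowers the barrier in electronic energy above the reactant at its lowest located minimum at ωB97M-V/def2-TZVP//B3LYP-D3(BJ)/def2-SVP in the gas phase by 1.7 kcal/mol, from 30.6 kcal/mol to 28.9 kcal/mol.

Now the transition state of each member. Charges are IAO charges and bond orders are Wiberg bond orders in the IAO basis, at B3LYP-D3(BJ)/def2-SVP. How much of its change has the breaking bond C2-C9 made by then, and what charge sits on C9, the carbon with the swapped group? In the calculation, the two members are about the same in the share of its change in bond order that C2-C9 has made and the charge on C9, all at the transition state. As for where the top sits on the way from ring to open chain, the transition state is central in both members.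

The other end of C2-C9 is the ring methylene carbon. The optimised structures put -0.37 e on C2 at the transition state of the trifluoromethoxy member beside -0.39 e on C2 at the transition state of the phenoxy member.

At the end of the step the ring has gone, and each molecule is an open chain with a methylene end on C3. For ring against open chain, the reaction energy in electronic energy between the separate, relaxed molecules of the two sides at ωB97M-V/def2-TZVP//B3LYP-D3(BJ)/def2-SVP in the gas phase for the trifluoromethoxy member, -1.8 kcal/mol, and that for the phenoxy member, -2.5 kcal/mol, are about the same.

The barriers can be read once again. From the geometry calculation itself, the barrier in electronic energy above the reactant at its lowest located minimum at B3LYP-D3(BJ)/def2-SVP in the gas phase for the trifluoromethoxy member, 27.1 kcal/mol, is higher than that for the phenoxy member, 25.2 kcal/mol.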